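`CO[C:7](OC)=[C:9]=O.C[C:6]#[CH:5]`

Each ketene here carries its two varied groups on C7: two methoxy groups in `CO[C:7](=[C:9]=O)OC`, two bromines in `O=[C:9]=[C:7](Br)Br`. C9, the central ketene carbon, carries the oxygen and C7. The partner in both reactions is propyne, `[CH:5]#[C:6]C`, with the methyl group on C6 and a hydrogen on C5.

The two reactions as drawn are `CO[C:7](OC)=[C:9]=O.C[C:6]#[CH:5]>>CO[C:7]1(OC)[C:9](=O)[C:6](C)=[CH:5]1` and `O=[C:9]=[C:7](Br)Br.C[C:6]#[CH:5]>>C[C:6]1=[CH:5][C:7](Br)(Br)[C:9]1=O`. In each, C7-C5 and C9-C6 form, C7-C9 drops to a single bond, and C5-C6 drops to a double bond. The products `CO[C:7]1(OC)[CH:5]=[C:6](C)[C:9]1=O` and `C[C:6]1=[CH:5][C:7](Br)(Br)[C:9]1=O` each hold a four-membered ring. The varied groups sit directly on an atom that gains a bond, and next to C9, the atom that gains the other.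

What should this change do to the barrier? The forecaster reasoned that the alkyne would push electrons toward C9 and that negative charge would then gather on C7. It reasoned that two bromines would make C9 more electrophilic and would tolerate that charge. The forecaster thought that the oxygen lone pairs of two methoxy groups would stabilize the separated ketene (a mistake, as such lone-pair donors destabilize a ketene) and make C9 less electrophilic. It argued that these lone pairs would also sit against the charge on C7. The forecaster expected the bromo member to have the lower barrier by a clear margin.

What follows is electronic energy at ωB97M-V/def2-TZVP on geometries from B3LYP-D3(BJ)/def2-SVP in the gas phase wherever nothing else is named, with each barrier counted from the separated molecules. On the order of the two members, the blind forecast that the bromo member would have the lower barrier does not hold: the barrier in electronic energy above the separated molecules at ωB97M-V/def2-TZVP//B3LYP-D3(BJ)/def2-SVP in the gas phase for the methoxy member, 14.7 kcal/mol, is lower than that for the bromo member, 23.1 kcal/mol. The blind forecast of 6.0 kcal/mol for the gap by which the bromo member would lie below the other, both barriers taken in electronic energy above the separated molecules at ωB97M-V/def2-TZVP//B3LYP-D3(BJ)/def2-SVP in the gas phase, came out 14.4 kcal/mol too large. In the calculation, the barrier in electronic energy above the separated molecules at ωB97M-V/def2-TZVP//B3LYP-D3(BJ)/def2-SVP in the gas phase of the methoxy member lies 8.4 kcal/mol below that of the bromo member.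

The bond to ask about now is C7-C5, made at the carbon that bears the varied groups. In the optimised structures, C7-C5 at the transition state of the methoxy member, 2.77 Å, is longer than that bond at the transition state of the bromo member, 2.69 Å. Then comes C9-C6, at the carbon beside it: C9-C6 at the transition state of the methoxy member, 1.94 Å, is longer than that bond at the transition state of the bromo member, 1.69 Å.

How far has each bond come? By bond order is meant the Wiberg bond order in the IAO basis, at B3LYP-D3(BJ)/def2-SVP. In these terms, at the transition state of the methoxy member, C9-C6 is further along than C7-C5, and C9-C6 is further along than C7-C5 at the transition state of the bromo member. Side by side, the mean share of their change in bond order that the two forming bonds have made at the transition state of the bromo member, 39%, is larger than that at the transition state of the methoxy member, 23%.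

How evenly do the two bonds change in each member? The synchronicity at the transition state of the bromo member, 0.46, and that at the transition state of the methoxy member, 0.43, are about the same. And where on the path do the saddle points stand? The transition state is early in both members.

Where does the step end? On the product side, the reaction energy in electronic energy between the separate, relaxed molecules of the two sides at ωB97M-V/def2-TZVP//B3LYP-D3(BJ)/def2-SVP in the gas phase for the methoxy member, -59.4 kcal/mol, is lower than that for the bromo member, -52.1 kcal/mol.

How far does the pair of barriers hang on the method? The barrier in electronic energy above the separated molecules at B3LYP-D3(BJ)/def2-SVP in the gas phase for the methoxy member, 9.5 kcal/mol, is lower than that for the bromo member, 16.8 kcal/mol.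

Does the mean share of change in bond order of the two forming bonds go along with the barrier here?

In this pair the lower barrier in electronic energy above the separated molecules at ωB97M-V/def2-TZVP//B3LYP-D3(BJ)/def2-SVP in the gas phase goes with the smaller mean share of their change in bond order that the two forming bonds have made at the transition state.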